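Student: How does this open-chain cation close its ring, and what does the closure cost?

Tutor: Which two carbons have to meet, and how high is the climb that brings them together? Let us begin with the drawing: `CC/[CH:1]=[CH:6]/C(=[OH+])/[CH:4]=[CH:7]/C>>CC[C@H:1]1[C@H:7](C)[CH+:4]C(O)=[CH:6]1`.

The step drawn here, read from left to right, is a Nazarov cyclisation.

Read the left side atom by atom. In the middle stands a carbon with the protonated oxygen, and the positive charge is drawn on that oxygen. On one flank sits C6, double-bonded to C1, and C1 carries the ethyl group. On the other flank sits C4, double-bonded to C7, and C7 carries the methyl group. Now the right side. The product holds a five-membered ring. C7-C1 is the new bond that closes it, C6-C1 drops to a single bond, and so do C7-C4 and the protonated C=O, while the bond from C6 to the oxygen-bearing carbon rises to a double bond. The positive charge is now drawn on C4.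

How close have the two chain ends come at the transition state? The optimised structure has C7-C1 measuring 1.98 Å at the transition state; the finished ring has C7-C1 measuring 1.55 Å at the product end of the path.

How far has each bond changed by then? For that, the charges are IAO charges and the bond orders are of Wiberg's kind, in the IAO basis, at B3LYP-D3(BJ)/def2-SVP. C7-C1 has covered 49% of the way to its product bond order at the transition state. Beside it stand C7-C4 with a bond order of 1.33 and C6-C1 with a bond order of 1.33.

Does either chain end take up the positive charge as the two meet? For the methyl-bearing end the calculation finds a charge of 0.02 e on C7 at the reactant end of the path and a charge of -0.03 e on C7 at the transition state. The ethyl-bearing end has a charge of 0.01 e on C1 at the reactant end of the path and a charge of -0.04 e on C1 at the transition state.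

Where between reactant and product does this structure lie? The saddle point is central. Does the path pause anywhere along the way? The path runs in one stage.

Now for the cost you asked about. The level is ωB97M-V/def2-TZVP//B3LYP-D3(BJ)/def2-SVP in the gas phase and the energies are given in electronic energy, unless something else is named; a barrier is counted from the reactant at its lowest located minimum. The ring closure comes out with a barrier of 23.5 kcal/mol in electronic energy above the reactant at its lowest located minimum at ωB97M-V/def2-TZVP//B3LYP-D3(BJ)/def2-SVP in the gas phase.

And where does the step end? The calculation arrives at a 10.8 kcal/mol reaction energy in electronic energy between the separate, relaxed molecules of the two sides at ωB97M-V/def2-TZVP//B3LYP-D3(BJ)/def2-SVP in the gas phase.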